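`O=c1o[cH:8][cH:3][c:2](-c2ccccc2)[cH:4]1.CC(=O)[C:9]#[CH:7]`

A phenyl group on C2, the ring oxygen on C8, the ring carbonyl carbon on C4 and an acetyl group on C9: these are the groups that stand on or beside the reacting carbons in `O=c1o[cH:8][cH:3][c:2](-c2ccccc2)[cH:4]1.CC(=O)[C:9]#[CH:7]>>CC(=O)[C:9]1=[CH:7][C@@H:8]2OC(=O)[C@H:4]1[C:2](c1ccccc1)=[CH:3]2`.

As drawn, from left to right, this step is a Diels-Alder reaction of a 2-pyrone with an alkyne.

The pyrone `O=c1o[cH:8][cH:3][c:2](-c2ccccc2)[cH:4]1` is a six-membered ring of the ring oxygen, the carbonyl carbon beside it, and the four carbons C8, C3, C2 and C4. C8 is bonded to the ring oxygen and carries a hydrogen. C4 also carries a hydrogen and is bonded to the carbonyl carbon of the ring ester. C2, the neighbour of C4, bears the phenyl group. C3 stands between C2 and C8 and carries a hydrogen. The alkyne `CC(=O)[C:9]#[CH:7]` has a hydrogen on its end carbon C7, and its other carbon, C9, bears the acetyl group.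

Two bonds form. C4-C9 joins the ring carbon beside the ester carbonyl to the alkyne carbon with the acetyl group. C8-C7 joins the ring carbon beside the ring oxygen to the end carbon of the alkyne. Inside the pyrone, C4-C2 drops to a single bond, C3-C8 drops to a single bond, and C2-C3 rises to a double bond, so the phenyl group ends up on a carbon of that double bond. The triple bond C9-C7 becomes a double bond, with the acetyl group still on C9 and the hydrogen still on C7.

The product is `CC(=O)[C:9]1=[CH:7][C@@H:8]2OC(=O)[C@H:4]1[C:2](c1ccccc1)=[CH:3]2`. All the atoms of both partners are in it, and the ring ester is still in place. C4 and C8, each with its hydrogen, are now saturated carbons linked by three bridges of two atoms each: C9 and C7, C2 and C3, and the carbonyl carbon and oxygen of the ester. C2 and C9 each carry their group on a double bond, and each is bonded to C4. C3 and C7 each carry a hydrogen on a double bond, and each is bonded to C8.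

How far a bond has come means the share that it has made of its change in Wiberg bond order between the path's two ends; energies are electronic, at B3LYP-D3(BJ)/def2-SVP, in the gas phase, counted from the complex of the two partners. This step's barrier is 22.5 kcal/mol and its reaction energy -33.7 kcal/mol. The saddle point has C4-C9 at 2.38 Å (bond order 0.26) and C8-C7 at 2.07 Å (bond order 0.41). On the mean the two forming bonds have come 34% of their way at the saddle point; the 157 steps of its class computed alike show a median of 33%, eight of ten between 31% and 35%: this step lies at the upper edge of that span, within a point of its end. These steps split at their median reaction energy, -31.9 kcal/mol: the more downhill half has its saddle points at a median of 32%, the other half at 34%: in this class the bonds have come less far at the saddle points of the more downhill steps; this step is of the more downhill half. Three classes computed alike, in the order of their median reaction energies, each with that median and with the median of how far the bonds have come at its saddle points: 78 steps of the kind a Diels-Alder reaction with an alkyne as the dienophile: -54.9 kcal/mol, 29%; this step's own class, 157 steps: -31.9 kcal/mol, 33%; 330 steps of the kind a four-electron ring opening of a 1-azetine: -6.0 kcal/mol, 47%. On a next step of this step's class allow for 2 points to either side of the class's median: eight of ten or more of its steps lie within that; less far the more downhill that next step is.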